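`CC[N+:2](=[CH2:8])[O-:1].O=C(C(F)(F)F)[CH:7]=[CH2:4]>>CC[N:2]1[CH2:8][C@@H:7](C(=O)C(F)(F)F)[CH2:4][O:1]1`

`C1CC1[N+:2](=[CH2:8])[O-:1].O=C(C(F)(F)F)[CH:7]=[CH2:4]>>O=C(C(F)(F)F)[C@@H:7]1[CH2:8][N:2](C2CC2)[O:1][CH2:4]1`

Taken from left to right as drawn, the one reaction is a 1,3-dipolar cycloaddition of a nitrone to an alkene and so is the other.

The single change between the two reactions is the group on N2: an ethyl group in the ethyl member, a cyclopropyl group in the cyclopropyl member. The left-hand side of each holds two molecules. One is the nitrone, with a positive charge on N2, a negative charge on O1 and a double bond from N2 to the methylene carbon C8. The other is an alkene whose methylene carbon C4 is double-bonded to C7, and C7 bears a trifluoroacetyl group. The right-hand side of each holds one molecule, a five-membered ring that runs N2, C8, C7, C4, O1 and back to N2, and both formal charges are gone. This side has two bonds that the left-hand side lacks: C8-C7 and O1-C4. The two double bonds are gone as well: C8-N2 drops to a single bond, and C7-C4 drops to a single bond. The changed group sits directly on N2, an atom whose bonds change: on the left on the charged nitrogen of the nitrone, on the right on the ring nitrogen between C8 and O1.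

For both members the reaction energy is taken between the separate, relaxed molecules of the two sides, right-hand side less left-hand side; two reaction energies within 1.0 kcal/mol of each other are too close to call; otherwise the more negative one is named as the lower; in the solvent model no structure is relaxed again: reactants and products stand as optimised in the gas phase; what is compared throughout is the electronic reaction energy at B3LYP-D3(BJ)/def2-SVP.

Taken in the gas phase, the reaction energy is -29.3 kcal/mol in the ethyl member's case and -27.9 kcal/mol in the cyclopropyl member's: a difference of 1.4 kcal/mol, and the ethyl member lies lower.

The ethyl member has a reaction energy of -27.7 kcal/mol in a conductor-like polarizable continuum model of toluene, the cyclopropyl member one of -26.6 kcal/mol; the difference comes to 1.1 kcal/mol, and the lower value belongs to the ethyl member.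

On paper, the cyclopropyl member's reaction forwards and the ethyl member's backwards add up to an exchange, whose energy is the cyclopropyl member's reaction energy less the ethyl member's.

The shifts from the gas phase to the conductor-like model of toluene are +1.6 kcal/mol (the ethyl member) and +1.3 kcal/mol (the cyclopropyl member); the difference was +1.4 kcal/mol and becomes +1.1 kcal/mol: a change of 0.3 kcal/mol.

The count for this class covers 286 pairs built from 353 reactions: a reaction energy shifts by 2.1 kcal/mol in the median, a difference by 0.4 kcal/mol (sizes only); eight in ten differences change by 0.7 kcal/mol at most; 195 pairs can be ranked in the gas phase, and in the conductor-like model of toluene the ranking is unchanged in 176, reversed in none and lost, as too close, in 19; this pair was itself counted.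

Looking ahead to the next pair of this class, no correction is applied: the difference in the gas phase is taken over in the conductor-like model of toluene, and eight times out of ten that misses by 0.7 kcal/mol or less; in 176 of the 195 ranked pairs the lower member stays the same; one reaction energy alone shifts by 2.1 kcal/mol in the median, at least double the 0.4 kcal/mol of a difference; what is measured is the change of medium, not the error of the continuum model.

For this pair the rule is off by 0.3 kcal/mol, a miss within the 0.7 kcal/mol that covers eight pairs in ten; the ranking is the same both times: the ethyl member lies lower in the gas phase and in the conductor-like model of toluene.

How often such an estimate holds was counted on some computed cases of the class; for further cases it may hold less often.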